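Start with the groups on the atoms that react in `O=[S@:5]1[O:8][CH2:2][CH:6]=[CH:9][C@H:4]1c1ccccc1F>>O=[S:5]=[O:8].Fc1ccccc1/[CH:4]=[CH:9]\[CH:6]=[CH2:2]`. You are looking at a six-membered ring. C4 carries the fluorophenyl group, with the fluorine on the aryl carbon next to the point of attachment, and C4 is bonded to S5 and to C9. S5 carries a sulfinyl oxygen outside the ring and is joined to O8. O8 leads to the methylene carbon C2, and C2 is attached to C6. C6 and C9 share the ring's double bond.

The step drawn here, read from left to right, is a retro-hetero-Diels-Alder loss of sulfur dioxide from a sultine to a diene.

Which bonds have to change? Two bonds break, C4-S5 and C2-O8. C4-C9 rises to a double bond, C6-C2 rises to a double bond, and C9-C6 drops to a single bond. O8-S5 rises to a double bond in the departing sulfur dioxide.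

Before we go on, note that the bond orders are of Wiberg's kind, in the IAO basis and the charges are IAO charges, at B3LYP-D3(BJ)/def2-SVP.

What would you forecast from the drawing alone? The forecaster reasoned that the carbon-oxygen bond to the sulfinyl sulfur was weak. It argued that the products would gain a conjugated diene and a very stable sulfur dioxide molecule. The aryl group on C4 should help further, since the new C4-C9 double bond would be conjugated with the arene. The forecaster expected these features to keep the barrier down. Both breaking bonds should be stretched at the saddle point, though unequally. The forecaster reasoned that the carbon-sulfur bond started long, so C4-S5 should stay the longer of the two. It concluded that C2-O8 would be further along than C4-S5.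

Now the saddle point. In the calculation the reacting atoms form a ring of six atoms at the transition state, and the path is exo. How long are the breaking bonds? You begin with C4-S5 at 1.90 Å at the reactant end of the path and C2-O8 at 1.43 Å. The saddle point shows lengths of 2.57 Å for C4-S5 and 1.89 Å for C2-O8 at the transition state. The forecast of 2.40 Å for C4-S5 came out 0.17 Å too short. On the oxygen side, the forecast of 2.10 Å for C2-O8 came out 0.21 Å too long.

How far has each bond come? C4-S5 has covered 67% of the way to its product bond order, and C2-O8 has covered 52% of the way to its product bond order. The blind forecast that C2-O8 would be further along than C4-S5 at the transition state has the numbers leaning against it: they put C4-S5 ahead, though not by enough on every measure for a firm call.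

Where does that put the structure between the two ends? On average the two breaking bonds stand at 60% of their change in bond order at the transition state. Beside this stands a synchronicity of 0.87 at the transition state, and the saddle point is central. What moves at this point? The structure has a single imaginary frequency of 421i cm-1, and of the stretching of the two breaking bonds in the imaginary mode, C2-O8 makes up 90%.

How high is the climb? Here is the convention: barriers are counted from the reactant at its lowest located minimum; unless something else is named they are given in electronic energy, in the gas phase, at ωB97M-V/def2-TZVP//B3LYP-D3(BJ)/def2-SVP. The step costs a 30.8 kcal/mol barrier in electronic energy above the reactant at its lowest located minimum at ωB97M-V/def2-TZVP//B3LYP-D3(BJ)/def2-SVP in the gas phase. The blind forecast of 19.0 kcal/mol for the barrier in electronic energy above the reactant at its lowest located minimum at ωB97M-V/def2-TZVP//B3LYP-D3(BJ)/def2-SVP in the gas phase came out 11.8 kcal/mol too low.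

And where does the step end? It closes with a reaction energy of 8.7 kcal/mol in electronic energy between the separate, relaxed molecules of the two sides at ωB97M-V/def2-TZVP//B3LYP-D3(BJ)/def2-SVP in the gas phase.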